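`CC/[CH:9]=[CH:5]/[CH2:8][O:4][C:2]#[N:6]`

Notes on this one. Ethyl group on C9, one hydrogen each on C9 and C5, and those two carbons joined by a double bond drawn trans, with the ethyl group at one end and the methylene carbon C8 at the other. C8 carries O4, and O4 carries the cyano group: C2 triply bonded to N6. The molecule is open-chain, with no ring anywhere in the drawing. The reaction with its labels: `CC/[CH:9]=[CH:5]/[CH2:8][O:4][C:2]#[N:6]>>CC[C@H:9]([CH:5]=[CH2:8])[N:6]=[C:2]=[O:4]`. As drawn, from left to right, this step is a [3,3]-sigmatropic rearrangement of an allylic cyanate or thiocyanate to an isocyanate or isothiocyanate.

Now the atoms that take part. O4 is a link, with single bonds to C8 and C2, and N6 is terminal, bonded only to C2. Reading along the molecule gives a chain of six atoms: N6, C2, O4, C8, C5, C9. Those six are the reacting atoms, with N6 at one end and C9 at the other. The two carbons of the ethyl group stand outside that chain and keep their bonds.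

One bond forms and one breaks. N6-C9 forms, joining the two ends of the chain, and O4-C8 breaks. The other four bonds change order: C5-C9 drops to a single bond, C8-C5 rises to a double bond, C2-O4 rises to a double bond, and N6-C2 goes from triple to double. At the saddle point the reacting atoms form a ring of six atoms.

New in the product: C9 is a stereocentre as drawn, holding hydrogen, the ethyl group, N6 and a vinyl group made of C5 and C8. N6, C2 and O4 now make up an isocyanate group, and C8 is a methylene end with no oxygen on it.

On geometries from B3LYP-D3(BJ)/def2-SVP throughout: electronic energies in the gas phase, with barriers from the reactant at its lowest located minimum. -2.6 kcal/mol: by so much this step's barrier moves from M06-2X/def2-TZVP, 19.8 kcal/mol, to ωB97M-V/def2-TZVP, 17.2 kcal/mol. Among the 165 steps of its class computed alike the median move is -2.2 kcal/mol; between -2.8 kcal/mol and -1.1 kcal/mol lie eight of ten: this step lies inside that span. What to allow for on a next step of this class computed alike: 1.1 kcal/mol around the barrier at M06-2X/def2-TZVP with the class's median added, as in eight of ten or more of these steps. For this step the sum is 17.6 kcal/mol and the barrier at ωB97M-V/def2-TZVP 17.2 kcal/mol: 0.4 kcal/mol apart, within the allowance.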